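In `N#C[C@H:4]1[C:1](=O)[CH:5]=[C:6]1c1ccoc1` the atom C4 carries a cyano group and one hydrogen and stands directly next to the carbonyl carbon C1. Its other ring neighbour, C6, carries a furan ring, attached through a furan carbon that has no bond to the furan oxygen, and the remaining ring atom, C5, carries one hydrogen. The reaction as drawn is `N#C[C@H:4]1[C:1](=O)[CH:5]=[C:6]1c1ccoc1>>N#C/[CH:4]=[C:6](/c1ccoc1)[CH:5]=[C:1]=O`. The step drawn here, read from left to right, is an electrocyclic ring opening of a cyclobutenone to a vinylketene.

The reactant holds two rings: a four-membered carbon ring and the furan. Within the four-membered ring, C1 is bonded to C4 and to C5, C5 is doubly bonded to C6, and C6 has a single bond to C4. C1 bears its oxygen through a double bond. C4 is the one saturated carbon of the ring and is drawn as a stereocentre, while each of the other three ring carbons has a double bond.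

Every bond of the four-membered ring takes part in the change. C1-C4 breaks. C1-C5 rises to a double bond, C6-C4 rises to a double bond, and C5-C6 drops to a single bond. The four carbons remain linked in the sequence C4, C6, C5, C1, now as an open chain. The cyano group, the furan ring and the oxygen keep their places on C4, C6 and C1.

New in `N#C/[CH:4]=[C:6](\[CH:5]=[C:1]=O)c1ccoc1` are the two double bonds of that chain. C1 now bears two double bonds, one to its oxygen and one to C5, and this is the ketene unit. C4 now bears its cyano group and hydrogen on a double bond to C6, and its stereocentre is gone. That double bond is drawn with the cyano group trans to the furan ring.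

In this class one molecule passes through the saddle point; level, geometries and harmonic frequencies: B3LYP-D3(BJ)/def2-SVP; an ideal gas, 298.15 K, 1 atm; barriers count from the minimum at the reactant end of the path. From electronic to Gibbs free energy a barrier adds three changes: zero-point energy, thermal enthalpy, and entropy times minus the temperature. This reaction's barrier: 21.3 kcal/mol in electronic energy, 19.9 kcal/mol in free energy; the correction is -1.4 kcal/mol. Over 96 counted reactions of the class: a median of -1.4 kcal/mol, -2.0 kcal/mol to -1.0 kcal/mol for four in five; here it lies inside that range. For a further reaction of the class: its electronic barrier less 1.4 kcal/mol, margin 0.6 kcal/mol: enough in at least four of five counted reactions. 21.3 kcal/mol less 1.4 kcal/mol leaves 19.9 kcal/mol; computed: 19.9 kcal/mol; the gap, 0.0 kcal/mol, lies inside the margin.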